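Student: What happens at each atom when ethyne meets this boron compound?

Tutor: Look first at the groups on the reacting atoms. In ethyne, `[CH:9]#[CH:5]`, C9 and C5 each carry one hydrogen and are joined to each other by a triple bond. In dichloro(methyl)borane, `C[B:8](Cl)[Cl:2]`, B8 carries a methyl group and two chlorines, one of them labelled Cl2. The product side holds one molecule, `C[B:8](Cl)/[CH:9]=[CH:5]\[Cl:2]`.

The step drawn here, read from left to right, is a haloboration of an alkyne, boron and the halogen adding to one side over four centres.

Two bonds are new on the product side, C9-B8 and C5-Cl2, and one is gone, B8-Cl2: Cl2 passes from B8 to C5. C9-C5, a triple bond in ethyne, is drawn as a double bond in the product. In that product C9 carries B8 and one hydrogen, C5 carries Cl2 and one hydrogen, and B8 has C9, the methyl carbon and one chlorine as its three neighbours.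

The comparison is of electronic energies in the gas phase; both levels are run on one set of geometries, from B3LYP-D3(BJ)/def2-SVP; each reaction energy is taken between the separate, relaxed molecules of the two sides. This step's reaction energy reads -17.2 kcal/mol at M06-2X/def2-TZVP and -17.6 kcal/mol at ωB97M-V/def2-TZVP; the shift is -0.4 kcal/mol. In this class, with 62 steps counted, shifts run from -1.7 kcal/mol to -0.5 kcal/mol in eight cases of ten, with a median of -1.2 kcal/mol; this step, one of those counted, lies over that span. On a further step of the class, take 1.2 kcal/mol off its reaction energy at M06-2X/def2-TZVP to estimate the one at ωB97M-V/def2-TZVP, with a margin of 0.7 kcal/mol, that span's farthest reach from its median; it is the shift's spread that the margin measures: how near either level comes to the true value is another matter. This step by the rule: -17.2 kcal/mol less 1.2 kcal/mol comes to -18.4 kcal/mol; the calculation at ωB97M-V/def2-TZVP has -17.6 kcal/mol; the difference, 0.8 kcal/mol, is outside the margin.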